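This case is a single step between two neutral molecules, and the discussion stays with what the calculation resolves along it. At the reactant end of the path stand the imine `[H]/N=[CH:1]\C` and the vinyl carbamate `C=[CH:2][O:3]C(N)=O`. The reaction as drawn is `[H]/N=[CH:1]\C.C=[CH:2][O:3]C(N)=O>>NC(=O)[OH:3].[H]/N=[C:1](\C)[CH:2]=C`. In the imine, C1 is double-bonded to nitrogen and carries the methyl group and H1. In the carbamate, C2 is the inner carbon of the vinyl group, and O3 links it to the carbonyl carbon. On the product side, the former H1 sits on O3 in `NC(=O)[OH:3]`, and C1 is joined to C2 in `[H]/N=[C:1](\C)[CH:2]=C`, where the imine unit and the vinyl unit share a carbon-carbon single bond. Four bonds are involved. C1-C2 forms and O3-H1 forms; C1-H1 breaks and C2-O3 breaks. So H1 passes from C1 to O3, and C2 exchanges O3 for C1. At the transition state the reacting atoms form a ring of four atoms.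

Two conventions are needed for the discussion. What follows is electronic energy at B3LYP-D3(BJ)/def2-SVP in the gas phase wherever nothing else is named, with each barrier counted from the complex of the two partners. Further, by bond order is meant the Wiberg bond order in the IAO basis, by charge the IAO charge.

The atoms to watch at the opening point are H1, C1, O3 and C2. 3% into the stretch of the path in which the bonds change, the electronic energy at B3LYP-D3(BJ)/def2-SVP in the gas phase stands at 39.0 kcal/mol above the complex of the two partners; C1-C2 is 2.29 Å long (bond order 0.07), O3-H1 is 1.68 Å long (0.05), C1-H1 is 1.09 Å long (0.84), C2-O3 is 1.44 Å long (0.98).

Where on this stretch does the transition state lie? The transition state lies at 43% of the stretch of the path in which the bonds change. How does it rank by the progress of the bonds? Judged by how far the bond changes have come, the transition state is late. How do the bonds stand against one another at that saddle point? At the transition state, C1-C2 is less advanced than O3-H1, and at the transition state, C2-O3 is less advanced than C1-H1. How high is the saddle point? The calculation finds a barrier of 93.0 kcal/mol in electronic energy above the complex of the two partners at B3LYP-D3(BJ)/def2-SVP in the gas phase. Alongside that figure stands a barrier of 97.6 kcal/mol in electronic energy above the complex of the two partners at ωB97M-V/def2-TZVP//B3LYP-D3(BJ)/def2-SVP in the gas phase.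

Do the four bonds change together or one after the other? Along the path O3-H1 changes before C1-C2, and along the path O3-H1 changes before C2-O3. Likewise, along the path C1-H1 changes before C1-C2, and along the path C2-O3 lags behind C1-H1. The path runs in one stage.

The bonds to look at next are those at C2, namely C1-C2 and C2-O3. 76% into the stretch of the path in which the bonds change, the electronic energy at B3LYP-D3(BJ)/def2-SVP in the gas phase stands at 78.6 kcal/mol above the complex of the two partners; C1-C2 is 1.88 Å long (bond order 0.77), O3-H1 is 0.98 Å long (0.80), C1-H1 is 2.13 Å long (0.03), C2-O3 is 1.72 Å long (0.41). The point at 76% of that stretch is not the path's end: its energy stands 92.0 kcal/mol above the minimum at the product end of the path. The calculation gives a reaction energy of -13.4 kcal/mol in electronic energy between the minima at the two ends of the path at B3LYP-D3(BJ)/def2-SVP in the gas phase.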